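A: Which bonds are made and which are broken in `c1coc(-[c:5]2nc[cH:2][n:1][n:7]2)n1.Clc1cccc([C:9]#[CH:3])c1>>Clc1cccc(-[c:9]2[cH:2]cn[c:5](-c3ncco3)[cH:3]2)c1.[N:7]#[N:1]`?

B: Two bonds have to be made, C2-C9 and C5-C3, and two have to be broken, C2-N1 and N7-C5. As drawn, from left to right, this step is a Diels-Alder reaction of a triazine or pyridazine with an alkyne in which dinitrogen leaves in the same kinetic step. From the saddle point the path followed at this level leads down to the aromatic ring and dinitrogen and passes the bicyclic adduct's geometry without stopping at a minimum. Now the molecules, one at a time. On the left stands `[cH:2]1cn[c:5](-c2ncco2)[n:7][n:1]1`, a six-membered triazine ring whose atoms run C5, a nitrogen, a carbon bearing hydrogen, C2, N1 and N7. C5 lies between N7 and that unlabelled nitrogen, and it carries an oxazole ring, attached through the oxazole carbon that stands between oxygen and nitrogen. C2 carries a hydrogen. Its partner, `[CH:3]#[C:9]c1cccc(Cl)c1`, is a terminal alkyne: C3 carries a hydrogen, and C9 carries a benzene ring with a chlorine atom meta to the alkyne. On the right stands `Clc1cccc(-[c:9]2[cH:2]cn[c:5](-c3ncco3)[cH:3]2)c1`, a pyridine. Its six ring atoms run C9, C2, a carbon bearing hydrogen, a nitrogen, C5 and C3, and the oxazole ring on C5 now has that nitrogen and C3 as its neighbours in the ring. Beside it stands `[N:7]#[N:1]`, dinitrogen, made of N1 and N7 joined by a triple bond. C9-C3, the triple bond of the alkyne, is a ring bond of the pyridine. Both levels are run on one set of geometries, from B3LYP-D3(BJ)/def2-SVP; each reaction energy is taken between the separate, relaxed molecules of the two sides; electronic energies in the gas phase are used throughout. This step's reaction energy reads -104.3 kcal/mol at M06-2X/def2-TZVP and -105.8 kcal/mol at ωB97M-V/def2-TZVP: a shift of -1.5 kcal/mol. In this class, with 296 steps counted, shifts run from -1.8 kcal/mol to -0.9 kcal/mol in eight cases of ten, with a median of -1.4 kcal/mol; this step, not one of those counted, lies inside that span. For a further step of this class, the estimate of the reaction energy at ωB97M-V/def2-TZVP is the value at M06-2X/def2-TZVP less 1.4 kcal/mol, usually to within 0.5 kcal/mol, as far as that span reaches from the median; the margin tells how well the one level can stand in for the other in this class, not how accurate either is. Worked on this step, -104.3 kcal/mol less 1.4 kcal/mol makes -105.7 kcal/mol; the value computed at ωB97M-V/def2-TZVP is -105.8 kcal/mol; the two values lie 0.1 kcal/mol apart, inside the margin; the rule aside, 1.5 kcal/mol separates the value at M06-2X/def2-TZVP from the value at ωB97M-V/def2-TZVP.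

How often such an estimate holds was counted on some computed cases of the class; for further cases it may hold less often.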